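Take the reaction on the board: `C=C/[CH:7]=[N+:9](/C)[O-:3].C[N:8]=[CH2:2]>>C=C[C@@H:7]1[N:9](C)[O:3][CH2:2][N:8]1C`. What sits on the reacting atoms? Begin with the left-hand molecule. C7 carries one hydrogen and a vinyl group, and a double bond joins it to N9. N9 carries a methyl group and O3, and the drawing puts a positive charge on N9 and a negative charge on O3. Now the right-hand molecule. C2 is a methylene end, with two hydrogens beside its double bond to N8, and N8 carries a methyl group. So you have a methyl group on each nitrogen, a vinyl group on C7, and hydrogens alone on C2. As drawn, from left to right, this step is a 1,3-dipolar cycloaddition of a nitrone to an imine.

Which atoms meet? Pair the ends of the two molecules: C7 goes with N8, and O3 goes with C2. C7-N8 forms and O3-C2 forms, and these are the two new bonds of the step. Look at what each one joins: C7-N8 links the carbon bearing the vinyl group to the nitrogen bearing a methyl group, and O3-C2 links the oxygen to the methylene end.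

What becomes of the double bonds at those atoms? C7-N9 drops to a single bond, and N8-C2 drops to a single bond. Between N9 and O3 the drawing has a single line on both sides. No bond breaks as drawn, and all the atoms of the two molecules end up in the one product, which carries no formal charges.

What does that product look like? Its ring runs from C7 through N9, O3, C2 and N8 back to C7, a ring of five atoms. The vinyl group stays outside that ring on C7, with its carbon-carbon double bond drawn as it was, and the methyl groups stay on N9 and N8. C7 is now joined to a hydrogen, the vinyl group, N9 and N8, and the product is drawn with one configuration at that stereocentre.

And the transition state? There the reacting atoms form a ring of five atoms, and its shape is exo.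

Counted from the complex of the two partners, the energies are electronic, at B3LYP-D3(BJ)/def2-SVP in the gas phase; how far a bond has come is measured by the share made of its change in Wiberg bond order from end to end of the path. 22.9 kcal/mol up to the saddle point, -7.1 kcal/mol from end to end of the path. At the saddle point C7-N8 measures 2.12 Å (bond order 0.38) and O3-C2 measures 1.85 Å (bond order 0.52). On the mean the two forming bonds have come 47% of their way at the saddle point; the 39 steps of its class computed alike show a median of 44%, eight of ten between 39% and 47%: this step lies at the upper edge of that span, within a point of its end. Halved at the median of their reaction energies, -12.6 kcal/mol, these steps show a median of 43% at the saddle points of the more downhill half and of 46% in the other half: in this class the bonds have come less far at the saddle points of the more downhill steps; this step is of the less downhill half. Three classes computed alike, in the order of their median reaction energies, each with that median and with the median of how far the bonds have come at its saddle points: 205 steps of the kind a Curtius rearrangement: -47.6 kcal/mol, 34%; this step's own class, 39 steps: -12.6 kcal/mol, 44%; 509 steps of the kind a Cope rearrangement: -2.0 kcal/mol, 49%. On a next step of this step's class allow for 5 points to either side of the class's median: eight of ten or more of its steps lie within that; less far the more downhill that next step is. At the more reliable ωB97M-V/def2-TZVP the median reaction energy for the Curtius rearrangement would be about -56 kcal/mol in place of -47.6 kcal/mol.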